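Start with what is drawn. The reactant `[H]/N=[CH:9]\[CH2:6][C:5](=O)[O:2]C` is a methyl ester whose carbonyl carbon C5 carries the methoxy oxygen O2 on one side and the methylene carbon C6 on the other. C6 in turn is joined to C9, the carbon of an imine whose nitrogen bears a hydrogen. The products are `O=[C:5]=[CH2:6]` and `[H]/N=[CH:9]\[O:2]C`. To get there, the methoxy oxygen has to change partners. C9-O2 forms, C5-O2 breaks, and C6-C9 breaks as well. The drawn structures also show that C6-C5 rises to a double bond. The four atoms C9, C6, C5 and O2 make up the ring of reacting atoms at the transition state.

What would one expect from the structures alone? The forecaster reasoned that a ring of four reacting atoms gives poor orbital overlap, so it expected a costly climb compared with ordinary fragmentations. It thought that the imine carbon would invite attack by the oxygen. The forecaster pictured the oxygen starting to bond to C9 while still attached to C5, so that C9-O2 should change before C5-O2. The cleavage of the carbon-carbon bond was expected to come at the end. The forecaster concluded that the path would run in two stages through its one transition state, with oxygen transfer and then scission. The forecaster judged that the transition state should be central, since the new bond would have to be in place when the carbon-carbon bond gives way.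

Now to the computed path, followed from the reactant end. Two conventions are needed. For the energies, unless something else is named, an energy here is an electronic energy at B3LYP-D3(BJ)/def2-SVP in the gas phase, and a barrier is counted from the minimum at the reactant end of the path. For the bonds, bond orders are Wiberg bond orders in the IAO basis and charges are IAO charges.

The place to look at the outset is the gap between the methoxy oxygen and the imine carbon, and alongside it the two bonds that have to go. In the calculation, 2% into the stretch of the path in which the bonds change, the electronic energy at B3LYP-D3(BJ)/def2-SVP in the gas phase stands at 28.2 kcal/mol above the minimum at the reactant end of the path; C9-O2 is 2.14 Å long (bond order 0.06), C6-C9 is 1.66 Å long (0.92), C5-O2 is 1.36 Å long (1.02).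

Next, look at the same three contacts around the top of the hill. As to where the top lies, the transition state comes at 45% of the stretch of the path in which the bonds change. Just beyond it, 50% into the stretch of the path in which the bonds change, the electronic energy at B3LYP-D3(BJ)/def2-SVP in the gas phase stands at 75.7 kcal/mol above the minimum at the reactant end of the path; C9-O2 is 1.63 Å long (bond order 0.63), C6-C9 is 2.23 Å long (0.26), C5-O2 is 1.65 Å long (0.54).

How high is the hill? The path's own summit corresponds to a 76.7 kcal/mol barrier in electronic energy above the minimum at the reactant end of the path at B3LYP-D3(BJ)/def2-SVP in the gas phase. A single-point energy on the same geometries gives an 80.4 kcal/mol barrier in electronic energy above the minimum at the reactant end of the path at ωB97M-V/def2-TZVP//B3LYP-D3(BJ)/def2-SVP in the gas phase. On the height, the blind forecast of 52.0 kcal/mol for the barrier in electronic energy above the minimum at the reactant end of the path at B3LYP-D3(BJ)/def2-SVP in the gas phase was 24.7 kcal/mol too low.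

Do the bonds change one by one? For each bond the calculation marks a midpoint of its change. C6-C9 reaches half of its change at 37% of the stretch of the path in which the bonds change. C9-O2 reaches half of its change at 45% of that stretch, and C5-O2 reaches half of its change at 50% of that stretch. The forecast that the carbon-carbon cleavage would come at the end does not hold: C6-C9 reaches its midpoint before either of these bonds. Concerning the sequence of the two bonds to oxygen, the blind forecast that C9-O2 would change before C5-O2 along the path stays open: the calculation does not settle it.

The forecast that the transition state would be central holds: judged by how far the bond changes have come, the transition state is central.

That leaves the overall shape of the path, where the forecast that the path would run in two stages does not hold: the path runs in one stage.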